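Let us start with what is on the board: `N#C[C:5]1=[C:8](c2c(F)c(F)c(F)c(F)c2F)[C@@H:6]2O[C@H:9]1[CH:3]=[CH:1]2`. Two bridgehead carbons, C6 and C9, are tied together by the oxygen atom and by two carbon bridges. One bridge is C5 and C8, joined by a double bond. C5 bears the cyano group, and C8 bears the pentafluorophenyl ring. The other bridge is C1 and C3, also drawn with a double bond, and each of these carbons carries a hydrogen and nothing else. Now the connections: C8 is bonded to C6 and C5 to C9, while C1 is bonded to C6 and C3 to C9.

That gives us a fork. Let us cut C6-C8 and C9-C5. The substituted bridge then leaves as an alkyne with the cyano group on one carbon and the fluorinated ring on the other, and plain furan stays behind: `N#C[C:5]1=[C:8](c2c(F)c(F)c(F)c(F)c2F)[C@@H:6]2O[C@H:9]1[CH:3]=[CH:1]2>>N#C[C:5]#[C:8]c1c(F)c(F)c(F)c(F)c1F.o1[cH:6][cH:1][cH:3][cH:9]1`. Now let us cut C6-C1 and C9-C3 on the same skeleton. The bare bridge leaves as acetylene, and the furan that stays behind keeps both substituents: `N#C[C:5]1=[C:8](c2c(F)c(F)c(F)c(F)c2F)[C@H:6]2O[C@@H:9]1[CH:3]=[CH:1]2>>N#C[c:5]1[c:8](-c2c(F)c(F)c(F)c(F)c2F)[cH:6]o[cH:9]1.[CH:1]#[CH:3]`. The reactant drawn here is the mirror image of the one drawn above, but either enantiomer can take either path. Two bonds break on each path, the oxygen bridge stays in place on both, and each bridgehead gives up one bond to carbon.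

We have three questions on the board. How far along is each transition state? How is charge placed on the departing carbons? And how high does each barrier stand from the common zero?

We need to fix our terms for the first two: the bond orders are of Wiberg's kind, in the IAO basis and the charges are IAO charges, at B3LYP-D3(BJ)/def2-SVP. Taking the position on the path, the calculation has it that the transition state is late in both paths. Setting the two saddle points side by side, the two paths are about the same in the mean share of their change in bond order that the two breaking bonds have made, the charge on C6, the charge on C9 and the synchronicity, all at the transition state.

Our attention turns to the pair of carbons that departs on each path. The departing carbons of the substituted bridge carry -0.10 e on C5 at the transition state of the loss of more substituted bridge path and -0.03 e on C8. The departing carbons of the bare bridge carry -0.20 e on C3 at the transition state of the loss of less substituted bridge path and -0.21 e on C1.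

Now for the heights, and we begin with the convention: barriers are counted from the reactant at its lowest located minimum; unless something else is named they are given in electronic energy, in the gas phase, at ωB97M-V/def2-TZVP//B3LYP-D3(BJ)/def2-SVP. From that common zero, going from the loss of more substituted bridge path to the loss of less substituted bridge path raises the barrier in electronic energy above the reactant at its lowest located minimum at ωB97M-V/def2-TZVP//B3LYP-D3(BJ)/def2-SVP in the gas phase by 4.4 kcal/mol, from 38.8 kcal/mol to 43.2 kcal/mol. For the verdict on the pair, the loss of more substituted bridge path is favoured over the loss of less substituted bridge path, of the paths computed.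

What about the far side of the fork, with the two fragments apart on each path? Here the computed result is that the reaction energy in electronic energy between the separate, relaxed molecules of the two sides at ωB97M-V/def2-TZVP//B3LYP-D3(BJ)/def2-SVP in the gas phase on the loss of more substituted bridge path, 19.4 kcal/mol, and that on the loss of less substituted bridge path, 18.7 kcal/mol, are about the same.

How far does the gap in the barriers hang on the level? We write the second pair of values beneath the first: the barrier in electronic energy above the reactant at its lowest located minimum at B3LYP-D3(BJ)/def2-SVP in the gas phase on the loss of more substituted bridge path, 31.3 kcal/mol, is lower than that on the loss of less substituted bridge path, 39.9 kcal/mol.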